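Which groups sit at the reacting atoms of `O=[C:6]=[CH:5]/[CH:3]=[CH:7]\[CH:8]=[CH:1]/c1ccoc1>>O=[C:6]1[CH:5]=[CH:3][CH:7]=[CH:8][C@@H:1]1c1ccoc1`? C6 is the central carbon of a ketene, double-bonded to oxygen and to C5, and it carries no hydrogen. C1 is the other end of the same open chain: a CH carbon double-bonded to C8. It bears a furan ring, attached through a ring carbon one atom away from the ring oxygen.

The step drawn here, read from left to right, is a six-electron ring closure of a dienylketene to a cyclohexa-2,4-dienone.

Which bonds change along the chain? Between C6 and C1 lie C5, C3, C7 and C8, each a CH carbon. The new bond C6-C1 forms and closes the ring. C6-C5 drops to a single bond, C3-C7 drops to a single bond and C8-C1 drops to a single bond. C5-C3 rises to a double bond and C7-C8 rises to a double bond.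

What is new in the product? It has a ring of six carbons. C6 is now the ketone carbon of that ring. C1, bonded to it, is a saturated ring carbon bearing one hydrogen and the furan ring, and it is drawn as a stereocentre.

Gas phase, electronic energies, barriers from the reactant at its lowest located minimum; the geometries come from B3LYP-D3(BJ)/def2-SVP.

-4.8 kcal/mol: by so much this step's barrier moves from B3LYP/def2-SVP, 20.2 kcal/mol, to B3LYP-D3(BJ)/def2-SVP, 15.4 kcal/mol. Its class, 115 steps computed alike, has a median of -2.0 kcal/mol for that change, with eight of ten from -3.6 kcal/mol to -1.0 kcal/mol: this step lies under the lower end of that span. A next step of this class computed alike: its barrier at B3LYP/def2-SVP plus the class's median, give or take 1.6 kcal/mol, is what to expect at B3LYP-D3(BJ)/def2-SVP: it held in eight of ten or more of these steps. This step's own two misses: 4.8 kcal/mol with nothing added, 2.8 kcal/mol with the median added (18.2 kcal/mol against 15.4 kcal/mol); the second is outside the allowance. None of the 115 steps counted is this step.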